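`C[C@:3]1([CH:2]=O)[CH:6]=[CH:7][CH:1]=[C:9]1c1ccc(Cl)cc1`

Start with the ring as drawn. It has five carbons. C3 is the saturated ring carbon, and it carries a methyl group and a formyl group, whose carbon is C2. On one side of C3 stands C9, which bears the chlorophenyl group. On the other side stands C6, which carries one hydrogen. The step to read is `C[C@:3]1([CH:2]=O)[CH:6]=[CH:7][CH:1]=[C:9]1c1ccc(Cl)cc1>>C[C:3]1=[C:9](c2ccc(Cl)cc2)[CH:1]=[CH:7][C@@H:6]1[CH:2]=O`.

The step drawn here, read from left to right, is a [1,5]-sigmatropic shift of an acyl group around a cyclopentadiene ring.

The C2-C3 bond breaks and the C2-C6 bond forms. The ring bonds change with them: C3-C9 rises to a double bond, C7-C1 rises to a double bond, C6-C7 drops to a single bond and C1-C9 drops to a single bond.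

The forecaster reasoned that a formyl group should be a good traveller. It reasoned that the low-lying carbon-oxygen antibonding orbital and the oxygen lone pair could take part in bonding during the shift. One would expect a barrier below that of an alkyl shift and somewhat below that of a hydrogen shift. The forecaster also expected the step to run downhill. It argued that the reactant would offer a trisubstituted double bond at C9 and a quaternary C3, and that the product would offer a tetrasubstituted C3-C9 double bond in what it mistook for a better conjugated diene; in fact the chlorophenyl group is linearly conjugated with the diene in the reactant and only cross-conjugated in the product.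

How high is the climb? The level is ωB97M-V/def2-TZVP//B3LYP-D3(BJ)/def2-SVP in the gas phase and the energies are given in electronic energy, unless something else is named; a barrier is counted from the reactant at its lowest located minimum. For this shift the climb comes out as a 15.4 kcal/mol barrier in electronic energy above the reactant at its lowest located minimum at ωB97M-V/def2-TZVP//B3LYP-D3(BJ)/def2-SVP in the gas phase. The blind forecast of 21.0 kcal/mol for the barrier in electronic energy above the reactant at its lowest located minimum at ωB97M-V/def2-TZVP//B3LYP-D3(BJ)/def2-SVP in the gas phase lies 5.6 kcal/mol over the calculated value.

A second starting point is the minimum that the path itself runs down to. From there the count gives a 15.3 kcal/mol barrier in electronic energy above the minimum at the reactant end of the path at ωB97M-V/def2-TZVP//B3LYP-D3(BJ)/def2-SVP in the gas phase.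

Swapping the method is the next test of the number. On the geometries optimised at B3LYP-D3(BJ)/def2-SVP, the saddle point's and those of the minima on both sides, the barrier in electronic energy above the reactant at its lowest located minimum in the gas phase comes to 15.3 kcal/mol at B3LYP-D3(BJ)/def2-SVP, 15.1 kcal/mol at B3LYP-D3(BJ)/6-31G(d), 14.3 kcal/mol at M06-2X/6-311+G(d,p), 11.9 kcal/mol at PBE0-D3(BJ)/def2-TZVP and 15.4 kcal/mol at ωB97M-V/def2-TZVP. Two of these swaps are worth spelling out. In electronic energy in the gas phase, the change from B3LYP-D3(BJ)/def2-SVP to PBE0-D3(BJ)/def2-TZVP//B3LYP-D3(BJ)/def2-SVP lowers the barrier, counted from the reactant at its lowest located minimum, by 3.5 kcal/mol. In the second case, in electronic energy in the gas phase, the change from B3LYP-D3(BJ)/def2-SVP to B3LYP-D3(BJ)/6-31G(d)//B3LYP-D3(BJ)/def2-SVP moves the barrier, counted from the reactant at its lowest located minimum, by 0.2 kcal/mol, which counts as about the same.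

Solvent comes last. For acetonitrile, going from the gas phase to a conductor-like polarizable continuum model of acetonitrile at B3LYP-D3(BJ)/def2-SVP, in electronic energy, moves the barrier, counted from the reactant at its lowest located minimum, by 0.2 kcal/mol, which counts as about the same, and going from the gas phase to the SMD (solvation model based on density) continuum model of acetonitrile at B3LYP-D3(BJ)/def2-SVP, in electronic energy, moves the barrier, counted from the reactant at its lowest located minimum, by 0.1 kcal/mol, which counts as about the same. For toluene, going from the gas phase to a conductor-like polarizable continuum model of toluene at B3LYP-D3(BJ)/def2-SVP, in electronic energy, moves the barrier, counted from the reactant at its lowest located minimum, by 0.1 kcal/mol, which counts as about the same, and going from the gas phase to the SMD (solvation model based on density) continuum model of toluene at B3LYP-D3(BJ)/def2-SVP, in electronic energy, moves the barrier, counted from the reactant at its lowest located minimum, by 0.3 kcal/mol, which counts as about the same.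

That leaves the question of where the step leads. The step has a reaction energy in electronic energy between the minima at the two ends of the path at ωB97M-V/def2-TZVP//B3LYP-D3(BJ)/def2-SVP in the gas phase that comes to 0.3 kcal/mol. It also shows a reaction energy in electronic energy between the separate, relaxed molecules of the two sides at ωB97M-V/def2-TZVP//B3LYP-D3(BJ)/def2-SVP in the gas phase that comes to 0.3 kcal/mol. The path carries a reaction energy in electronic energy between the minima at the two ends of the path at B3LYP-D3(BJ)/def2-SVP in the gas phase that comes to 1.3 kcal/mol. The blind forecast of -5.0 kcal/mol for the reaction energy in electronic energy between the separate, relaxed molecules of the two sides at ωB97M-V/def2-TZVP//B3LYP-D3(BJ)/def2-SVP in the gas phase lies 5.3 kcal/mol under the calculated value.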